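How far has the new ring bond come at the transition state of the step `C[C:8]#[N+:6][C-:1](c1ccccc1F)[CH:7]=[CH2:9]>>C[C:8]1=[N:6][C:1](c2ccccc2F)=[CH:7][CH2:9]1`? As drawn, from left to right, this step is a 1,5-electrocyclisation of a C-vinyl nitrile ylide. In the drawn reactant, C8 carries a methyl group and is triply bonded to N6, which holds the formal positive charge. N6 is joined to C1, the atom with the formal negative charge. C1 bears a fluorophenyl group, with the fluorine on the ring carbon next to the point of attachment, and also the vinyl group made up of C7 and C9. C9 is the methylene end of that group. The product `C[C:8]1=[N:6][C:1](c2ccccc2F)=[CH:7][CH2:9]1` contains a five-membered ring. One bond forms, C8-C9, and none breaks. The drawn structures ask for further changes: C8-N6 drops to a double bond, C7-C9 drops to a single bond, and C1-C7 rises to a double bond.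

How far apart are C8 and C9 at the transition state? How much have the bonds changed there, and does charge build up at either end of the new bond? What does the climb cost, and where does the step end?

The saddle point has a C8-C9 distance of 2.43 Å at the transition state, and the finished ring has a C8-C9 distance of 1.51 Å at the product end of the path. By bond order is meant the Wiberg bond order in the IAO basis, by charge the IAO charge, at B3LYP-D3(BJ)/def2-SVP. The new bond shows a C8-C9 bond order of 0.30 at the transition state, and C8-C9 has made 24% of its change in bond order. Around the chain, the same structure has a C8-N6 bond order of 1.95, a C7-C9 bond order of 1.61 and a C1-C7 bond order of 1.29. The link between N6 and C1 comes with a C1-N6 bond order of 1.31. On the charges, the path runs from a charge of 0.00 e on C8 at the reactant end of the path to a charge of 0.07 e on C8 at the transition state. The methylene end runs from a charge of -0.31 e on C9 at the reactant end of the path to a charge of -0.32 e on C9 at the transition state. Placed between reactant and product, the transition state is early. As for the course of the path, the path runs in one stage.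

Now the energies. Barriers are counted from the reactant at its lowest located minimum; unless something else is named they are given in free energy (harmonic, 1 atm), in the gas phase, at M06-2X/def2-TZVP//B3LYP-D3(BJ)/def2-SVP. For this ring closure the calculation gives a barrier in free energy (harmonic, 1 atm) above the reactant at its lowest located minimum at M06-2X/def2-TZVP//B3LYP-D3(BJ)/def2-SVP in the gas phase that comes to 11.6 kcal/mol. The step ends with a reaction energy in free energy (harmonic, 1 atm) between the separate, relaxed molecules of the two sides at M06-2X/def2-TZVP//B3LYP-D3(BJ)/def2-SVP in the gas phase that comes to -46.4 kcal/mol.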